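Problem. Take the rearrangement `[H]/N=C(\C)[N@@H+:1]([O-:9])[CH3:6]>>[H]/N=C(\C)[NH:1][O:9][CH3:6]`, in which a methyl group bonded to nitrogen in the reactant is bonded to the neighbouring oxygen in the product. How high is the barrier of this step, and what kind of transition state does it have? The convention for the answer is this: unless something else is named, an energy here is an electronic energy at B3LYP-D3/TZVP in the gas phase, and a barrier is counted from the reactant as the data set optimised it on its own. Bond orders and charges are ours, at B3LYP-D3(BJ)/def2-SVP on the geometries of the RGD1 data set; the energies are that set's own, at B3LYP-D3/TZVP; the set assigned the saddle point to this reaction with a trained classifier, and it reports no path followed from it at a DFT level. The data set lists this step in the opposite direction: the side told here as the reactant is the one that it lists as the product, and the barrier told here is counted from the data set's own energies of the saddle point and of that side.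

Solution. Read the structures as drawn. In the reactant `[H]/N=C(\C)[N@H+:1]([CH3:6])[O-:9]`, N1 carries four things: the amidine carbon, a hydrogen, the methyl carbon C6 and the oxygen O9. N1 has a formal positive charge and O9 a formal negative one. In the product `[H]/N=C(\C)[NH:1][O:9][CH3:6]`, N1 keeps the amidine carbon, its hydrogen and O9, the methyl group sits on O9, and the formal charges are gone. The imine end of the molecule and its own methyl group are drawn the same on both sides.

Which bonds change? There are two. C6-N1 breaks and C6-O9 forms. N1 and O9 are bonded to each other in both drawings, so the reacting atoms N1, O9 and C6 make a ring of three atoms at the saddle point.

Where does the methyl carbon sit between its two partners? The calculation gives 1.84 Å for C6-N1 and 1.90 Å for C6-O9 at the transition state.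

How much bonding does each contact hold there? A word on the measure comes in here: the charges are IAO charges and the bond orders are of Wiberg's kind, in the IAO basis, at B3LYP-D3(BJ)/def2-SVP on the data set's geometries. The calculation puts a C6-N1 bond order of 0.46 at the transition state beside a C6-O9 bond order of 0.42. On the share of change for each bond: C6-N1 has made 51% of its change in bond order, and C6-O9 has made 38% of its change in bond order.

What kind of transition state is this, then? On the average of the two bonds, the two forming and breaking bonds have made 45% of their change in bond order on average. The calculation's verdict on position: this is a central transition state.

What has become of the drawn charges at the saddle point? The calculation finds -0.55 e on O9 at the transition state, -0.08 e on N1 and -0.15 e on C6.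

How high is the climb? For the methyl shift from N1 to O9 the calculation gives a barrier of 56.8 kcal/mol in electronic energy at B3LYP-D3/TZVP in the gas phase (above the reactant as the data set optimised it on its own).

How do the two sides compare in energy? The calculation gives a reaction energy in electronic energy at B3LYP-D3/TZVP in the gas phase (between the molecules of the two sides, each as the data set optimised it on its own) that comes to -18.7 kcal/mol.

And what does the way back cost? For the back reaction the calculation gives a 75.6 kcal/mol reverse barrier in electronic energy at B3LYP-D3/TZVP in the gas phase (above the product as the data set optimised it on its own).

The answer: a barrier of 56.8 kcal/mol in electronic energy at B3LYP-D3/TZVP in the gas phase (above the reactant as the data set optimised it on its own); a central transition state.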